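`CC(C)(C)[N:7]=[N+:3]=[N-:5].COC[CH:1]=[CH2:8]>>COC[C@H:1]1[N:7](C(C)(C)C)[N:3]=[N:5][CH2:8]1`

`Fc1ccc([N:7]=[N+:3]=[N-:5])cc1.COC[CH:1]=[CH2:8]>>COC[C@@H:1]1[N:7](c2ccc(F)cc2)[N:3]=[N:5][CH2:8]1`

The two reactions drawn here belong to one class: read from left to right, each is a 1,3-dipolar cycloaddition of an azide to an alkene.

Both reactions share one alkene and one set of bond changes. The alkene is allyl methyl ether: C1 and C8 are joined by the double bond, C8 is a terminal methylene end, and C1 carries a methoxymethyl group. The partner in each case is an organic azide, a chain of three nitrogens, N7, N3 and N5, with a formal positive charge on the central N3 and a formal negative charge on the terminal N5. In the tert-butyl member and the 4-fluorophenyl member alike, two new bonds form in the same step: N7-C1 and N5-C8. The drawing shows no bond that breaks outright. N7-N3 drops to a single bond, and C1-C8 drops to a single bond. The one group that is changed stands on N7, an atom that receives a new bond. The tert-butyl member has a tert-butyl group there, attached through its quaternary carbon. The 4-fluorophenyl member has a benzene ring attached directly to N7, with a fluorine on the ring carbon para to that attachment. Each product is a five-membered ring of C1, N7, N3, N5 and C8, with N3 and N5 joined by a double bond, the methoxymethyl group on C1 and the varied group on N7.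

The barriers are given at B3LYP-D3(BJ)/def2-SVP, in the gas phase, all of them; one set of geometries, from B3LYP-D3(BJ)/def2-SVP, serves both kinds of energy, and the harmonic frequencies come from there too; for either member a barrier is the height above the separated molecules; no lower barrier is named where the two lie within 1.0 kcal/mol; a free energy here means 298.15 K and an ideal gas at 1 atm for every molecule; at the saddle point the two molecules move as one: of two molecules' translation and rotation only one molecule's is left, and the free energy counts that loss where the electronic energy does not.

For the tert-butyl member the barrier in electronic energy is 12.3 kcal/mol, for the 4-fluorophenyl member it is 11.0 kcal/mol: the 4-fluorophenyl member has the lower barrier, by 1.3 kcal/mol.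

The tert-butyl member comes to a barrier of 26.5 kcal/mol in free energy, the 4-fluorophenyl member to one of 24.6 kcal/mol, a gap of 1.9 kcal/mol with the 4-fluorophenyl member as the lower.

Between electronic energy and free energy the two barriers move by +14.2 kcal/mol (the tert-butyl member) and +13.6 kcal/mol (the 4-fluorophenyl member): the gap (the 4-fluorophenyl member's barrier less the tert-butyl member's) goes from -1.3 kcal/mol to -1.9 kcal/mol and so moves by 0.6 kcal/mol.

Among 490 counted pairs that 505 reactions of the class form, the same change of the kind of energy moves a barrier by 13.8 kcal/mol in the median and a pair's gap by 0.5 kcal/mol, sizes without sign; eight of ten gaps move by 1.0 kcal/mol or less; where the gap is called in electronic energy, in 278 pairs, the order holds in free energy in 222, turns in none and is too close to call in 56; this pair is among those counted.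

For a further pair of this class, the gap in free energy is usually found within 1.0 kcal/mol of the gap in electronic energy; the barriers themselves move at least twice as far: 13.8 kcal/mol in the median against 0.5 kcal/mol; what is counted is what the change of the kind of energy does to a pair's gap, not the error of the harmonic treatment.

Worked on this pair: a move of 0.6 kcal/mol, within the allowance of 1.0 kcal/mol; the 4-fluorophenyl member has the lower barrier in electronic energy and in free energy alike: the order holds.

How often such an estimate holds was counted on some computed cases of the class; for further cases it may hold less often.

With the geometries unchanged, a better level, ωB97M-V/def2-TZVP, gives electronic barriers of 19.5 kcal/mol for the tert-butyl member and 18.1 kcal/mol for the 4-fluorophenyl member.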